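`C1CCC([C@@H:3]([CH:4]=[CH2:2])[S:8][C:6]#[N:9])C1>>C1CCC(/[CH:3]=[CH:4]/[CH2:2][N:9]=[C:6]=[S:8])C1`

`Brc1ccc([C@@H:3]([CH:4]=[CH2:2])[S:8][C:6]#[N:9])cc1>>Brc1ccc(/[CH:3]=[CH:4]/[CH2:2][N:9]=[C:6]=[S:8])cc1`

The two reactions drawn here belong to one class: read from left to right, each is a [3,3]-sigmatropic rearrangement of an allylic cyanate or thiocyanate to an isocyanate or isothiocyanate.

What stays the same in both reactions is the working end of the molecule: a three-carbon allyl chain with a thiocyanate group on it. C2 is a plain methylene end, double-bonded to C4, and C4 is joined to C3. C3 carries one hydrogen, is a stereocentre as drawn, and holds S8, which is joined to C6, and C6 is triple-bonded to N9. In the cyclopentyl member and the 4-bromophenyl member alike, the new bond N9-C2 forms and S8-C3 breaks. The multiple bonds shift in the same step: C3-C4 rises to a double bond, C4-C2 drops to a single bond, C6-S8 rises to a double bond, and N9-C6, a triple bond in the starting material, is a double bond in the product. The one group that differs sits directly on C3, an atom that loses a bond. The cyclopentyl member has a saturated ring of five carbons there. The 4-bromophenyl member has a benzene ring, with bromine on the ring carbon opposite the point of attachment. The products are isothiocyanates with N9 on the methylene carbon C2, and the group on C3 stands at the end of a trans alkene.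

Which barrier is the lower is said only for gaps over 1.0 kcal/mol; the zero of both barriers is the reactant at its lowest located minimum; all barriers here come from one level, B3LYP-D3(BJ)/def2-SVP, in the gas phase; the geometries come from B3LYP-D3(BJ)/def2-SVP for both kinds of energy, the harmonic frequencies from the same level; 298.15 K and 1 atm, ideal gas, are the conditions of the free energies.

For the cyclopentyl member the barrier in electronic energy is 16.3 kcal/mol, for the 4-bromophenyl member it is 11.9 kcal/mol, a gap of 4.4 kcal/mol with the 4-bromophenyl member as the lower.

The barriers in free energy are 17.1 kcal/mol for the cyclopentyl member and 12.7 kcal/mol for the 4-bromophenyl member; the 4-bromophenyl member's is the lower by 4.4 kcal/mol.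

The barriers move by +0.8 kcal/mol for the cyclopentyl member and by +0.8 kcal/mol for the 4-bromophenyl member between electronic energy and free energy; the gap, the 4-bromophenyl member's barrier less the cyclopentyl member's, stays at -4.4 kcal/mol: unchanged to the tenth.

Among 206 counted pairs that 148 reactions of the class form, by size, the median move is 0.6 kcal/mol for a barrier and 0.4 kcal/mol for a gap, and eight gaps of ten move by 1.1 kcal/mol or less; the order that is called in electronic energy, in 141 pairs, stands in free energy in 125, is turned round in none and is too close to call in 16; this pair is one of those counted.

When a further pair of the class is taken up, the gap in free energy is usually found within 1.1 kcal/mol of the gap in electronic energy; a single barrier moves further, though by less than twice as much: 0.6 kcal/mol in the median against 0.4 kcal/mol; none of these numbers says how accurate the harmonic treatment is.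

Here the gap moves by 0.0 kcal/mol, which is within the allowance of 1.1 kcal/mol; the pair's order holds: the 4-bromophenyl member has the lower barrier in electronic energy and in free energy.

How often such an estimate holds was counted on some computed cases of the class; for further cases it may hold less often.

Outside that comparison, on the same geometries, the more reliable ωB97M-V/def2-TZVP gives electronic barriers of 24.8 kcal/mol for the cyclopentyl member and 22.5 kcal/mol for the 4-bromophenyl member.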